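`O=[C:5]([N:8]=[N+:6]=[N-:3])[C:9]1(c2cc(F)cc(F)c2)CC1>>[N:3]#[N:6].O=[C:5]=[N:8][C:9]1(c2cc(F)cc(F)c2)CC1`

`O=[C:5]([N:8]=[N+:6]=[N-:3])[C:9]1(c2ccccc2Cl)CC1>>[N:3]#[N:6].O=[C:5]=[N:8][C:9]1(c2ccccc2Cl)CC1`

As drawn, from left to right, either reaction is a Curtius rearrangement.

One group is changed between the two structures: the aryl group on C9 is 3,5-difluorophenyl in the 3,5-difluorophenyl member and 2-chlorophenyl in the 2-chlorophenyl member. The rest of the drawing is shared. Each reactant is an acyl azide built on a cyclopropane ring. The carbonyl carbon C5 carries the oxygen and the azide chain, with N8 bonded to C5, N6 in the middle and N3 at the end. C5 is also bonded to C9, a ring carbon of the cyclopropane. In both members one bond forms and two break: C9-N8 forms, C9-C5 breaks and N8-N6 breaks. C5-N8 rises to a double bond, and N6-N3 ends as the triple bond of dinitrogen. The changed group stands directly on C9, an atom that gains one bond and loses one. Within that group, the chlorine of the 2-chlorophenyl member is ortho to the bond to C9, and the two fluorines of the 3,5-difluorophenyl member are both meta to it. The products of each reaction are dinitrogen, made of N3 and N6, and an isocyanate. The isocyanate chain runs oxygen, C5, N8, and N8 is bonded to C9, which keeps its cyclopropane ring and its aryl group.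

One set of geometries, from B3LYP-D3(BJ)/def2-SVP, serves both levels; the barriers are given in electronic energy, in the gas phase; no lower barrier is named where the two lie within 1.0 kcal/mol; the zero of both barriers is the reactant at its lowest located minimum.

The barriers at B3LYP-D3(BJ)/def2-SVP are 38.5 kcal/mol for the 3,5-difluorophenyl member and 40.0 kcal/mol for the 2-chlorophenyl member; between the two lies a gap of 1.5 kcal/mol, the 3,5-difluorophenyl member being the lower.

The 3,5-difluorophenyl member comes to a barrier of 30.7 kcal/mol at ωB97M-V/def2-TZVP, the 2-chlorophenyl member to one of 32.2 kcal/mol: the two lie 1.5 kcal/mol apart, and the 3,5-difluorophenyl member has the lower barrier.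

The 3,5-difluorophenyl member's barrier moves by -7.8 kcal/mol from B3LYP-D3(BJ)/def2-SVP to ωB97M-V/def2-TZVP, the 2-chlorophenyl member's by -7.8 kcal/mol: taken as the 2-chlorophenyl member's barrier less the 3,5-difluorophenyl member's, the gap is +1.5 kcal/mol before the change and after, the same to the tenth.

Over 238 counted pairs, made of 183 reactions of this class, a gap moves by 0.2 kcal/mol in the median where a barrier moves by 8.3 kcal/mol (sizes alone), and by 0.9 kcal/mol or less in eight pairs of ten; taken over the 100 pairs whose gap is called at B3LYP-D3(BJ)/def2-SVP: the same order at ωB97M-V/def2-TZVP in 73, the other order in none, too close to call in 27; this pair is one of those counted.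

When a further pair of the class is taken up, the estimate of the gap at ωB97M-V/def2-TZVP is the gap at B3LYP-D3(BJ)/def2-SVP, to within 0.9 kcal/mol in eight cases of ten; a single barrier is another matter: its median move, 8.3 kcal/mol, is at least twice the gap's, 0.2 kcal/mol; none of these numbers says how accurate either level is.

Here the gap moves by 0.0 kcal/mol, which is within the allowance of 0.9 kcal/mol; and the order stands: the lower barrier is the 3,5-difluorophenyl member's at B3LYP-D3(BJ)/def2-SVP and at ωB97M-V/def2-TZVP.

How often such an estimate holds was counted on some computed cases of the class; for further cases it may hold less often.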